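Start with what the drawing shows at the reacting atoms: in `O[C:1](O)=[O:7].C[C:6](C)=[NH:9]>>C[C:6]1(C)[O:7][C:1](O)(O)[NH:9]1`, C1 carries two hydroxyl groups and a double bond to O7, while C6 carries two methyl groups and a double bond to N9. A carbon-nitrogen bond forms, a carbon-oxygen bond forms, a carbon-nitrogen double bond becomes a single bond and a carbon-oxygen double bond becomes a single bond: this pattern the step shares with the other members of its class, steps that start from two molecules, all from a public data set, all recomputed at one level. Membership goes by the changing bonds and by which of them share an atom, not by what else the molecules bear; the largest member has 9 non-hydrogen atoms. What are these two molecules? The one with C1 is carbonic acid, `[O:7]=[C:1](O)O`, with three oxygens on its carbon. The one with C6 is the imine of acetone, `C[C:6](C)=[NH:9]`, and you can see that N9 carries one hydrogen. Each of the two reacting carbons bears a pair of like groups, and the two double bonds sit in separate molecules. Which bonds are new? N9-C1 forms and C6-O7 forms. Each of them joins an atom of one molecule to an atom of the other. And what of the two double bonds? C1-O7 drops to a single bond, and C6-N9 drops to a single bond. What do you find in the product, `C[C:6]1(C)[NH:9][C:1](O)(O)[O:7]1`? A four-membered ring of C1, O7, C6 and N9, in that order. C1 now carries two hydroxyl groups, O7 and N9, and C6 carries two methyl groups, O7 and N9. B3LYP-D3(BJ)/def2-SVP for energies, geometries and harmonic frequencies alike, ideal gases at 298.15 K and 1 atm each; in this class two molecules meet at the saddle point, and barriers count from the separated molecules. The Gibbs free energy of activation is the electronic barrier plus the changes in zero-point energy and thermal enthalpy, plus the entropy term, which is minus the temperature times the change in entropy. In free energy the barrier of this step reads 56.1 kcal/mol, in electronic energy 44.1 kcal/mol: they differ by the correction, +12.0 kcal/mol. Two molecules become one unit at the saddle point, so free motion turns into vibration: the entropy term alone comes to +12.6 kcal/mol. Four in five of 46 counted steps of the class show a correction from +12.8 kcal/mol to +15.1 kcal/mol, median +14.1 kcal/mol; this step's correction lies under that range. For a further step of the class: its electronic barrier plus 14.1 kcal/mol, margin 1.3 kcal/mol: enough in at least four of five counted steps. This step's own sum, 58.2 kcal/mol, misses the computed 56.1 kcal/mol by 2.1 kcal/mol: outside the margin.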